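`CC(C)/[CH:2]=[S+:8]/[O-:6].C[C:3]#[C:5]Br>>CC(C)[C@@H:2]1[S:8][O:6][C:5](Br)=[C:3]1C`

`COC(OC)/[CH:2]=[S+:8]/[O-:6].C[C:3]#[C:5]Br>>COC(OC)[C@H:2]1[S:8][O:6][C:5](Br)=[C:3]1C`

Taken from left to right as drawn, the one reaction is a 1,3-dipolar cycloaddition of a sulfine (a thiocarbonyl oxide) to an alkyne and so is the other.

Single change between the two: the group on C2, isopropyl in the isopropyl member, dimethoxymethyl in the dimethoxymethyl member. The rest of the drawing is common to both, so it goes down once. Left-hand side: a sulfine, with C2 double-bonded to S8 and S8 carrying O6, plus a separate alkyne whose triple bond is C3-C5, with a methyl on C3 and bromine on C5. S8 is drawn with a positive formal charge, O6 with a negative one. Right-hand side: one molecule, a five-membered ring of C2, C3, C5, O6 and S8, with no formal charges. Two bonds form: C2-C3 and O6-C5. C2-S8 drops to a single bond. C3-C5, triple on the left-hand side, is a double bond in the ring. No pair of bonded atoms comes apart. Where the group sits: directly on C2 on both sides, so on an atom whose bonds change. It is attached through its own central carbon, which bears two methyls in the isopropyl member and two methoxy groups in the dimethoxymethyl member. Those methyls and methoxy groups stand one atom removed from C2.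

One definition serves both members: right-hand side less left-hand side, taken between the separate, relaxed molecules of the two sides; reaction energies are ranked with their signs, the more negative being the lower, and not ranked at 1.0 kcal/mol or less apart; the four reaction energies are electronic energies, computed for the gas phase; the four numbers rest on the structures optimised at B3LYP-D3(BJ)/def2-SVP.

For the reaction energy at B3LYP/def2-SVP the calculation returns -57.8 kcal/mol for the isopropyl member and -60.4 kcal/mol for the dimethoxymethyl member: the dimethoxymethyl member is lower in reaction energy by 2.6 kcal/mol.

At B3LYP-D3(BJ)/def2-SVP the isopropyl member shows a reaction energy of -67.7 kcal/mol, the dimethoxymethyl member one of -68.8 kcal/mol; the difference comes to 1.1 kcal/mol, and the lower value belongs to the dimethoxymethyl member.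

On paper, the dimethoxymethyl member's reaction forwards and the isopropyl member's backwards add up to an exchange, whose energy is the dimethoxymethyl member's reaction energy less the isopropyl member's.

Between B3LYP/def2-SVP and B3LYP-D3(BJ)/def2-SVP the shifts in reaction energy are -9.9 kcal/mol for the isopropyl member, -8.4 kcal/mol for the dimethoxymethyl member; the difference was -2.6 kcal/mol and becomes -1.1 kcal/mol: a change of 1.5 kcal/mol.

In this class, where 566 pairs of 461 reactions are counted, the median sizes are 8.4 kcal/mol for the shift of a reaction energy and 0.7 kcal/mol for the change of a difference; in eight pairs out of ten the change stays at 1.3 kcal/mol or less; 429 pairs can be ranked at B3LYP/def2-SVP, and at B3LYP-D3(BJ)/def2-SVP the ranking is unchanged in 390, reversed in 1 and lost, as too close, in 38; this pair is part of that count.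

Looking ahead to the next pair of this class, the difference at B3LYP/def2-SVP is kept as the estimate at B3LYP-D3(BJ)/def2-SVP, with 1.3 kcal/mol either way covering eight cases out of ten; the ranking is kept in 390 of 429 ranked pairs; the 0.7 kcal/mol of a difference compares with 8.4 kcal/mol for a reaction energy on its own: at least double; agreement between the two settings is counted; the accuracy of either level is a separate matter.

In this pair the difference changes by 1.5 kcal/mol, outside the rule's 1.3 kcal/mol; and the dimethoxymethyl member keeps the lower reaction energy from B3LYP/def2-SVP to B3LYP-D3(BJ)/def2-SVP.

How often such an estimate holds was counted on some computed cases of the class; for further cases it may hold less often.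

A basis as small as def2-SVP describes oxidised sulfur poorly. B3LYP-D3(BJ)/def2-SVP puts the reaction energies too low: on the same geometries ωB97M-V/def2-TZVP gives -55.9 kcal/mol for the isopropyl member and -57.1 kcal/mol for the dimethoxymethyl member.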